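Bonds made and broken in `Cl[C:1]([CH:10]=[C:3]=[O:9])=[O:4].[CH:2]#[CH:8]>>Cl[c:1]1[cH:10][c:3](=[O:9])[cH:8][cH:2][o:4]1`: O4-C2 and C3-C8 are the two new bonds, and what goes is the extra bonding inside multiple bonds. As drawn, from left to right, this step is a [4+2] cycloaddition of an alpha-oxoketene with an alkyne to a 4H-pyran-4-one. Left side, two molecules. One is the alpha-oxoketene: its ketene carbon C3 carries O9 and is double-bonded to C10; C10 has one hydrogen and is joined to C1; C1 carries the chlorine and the carbonyl oxygen O4, an acid chloride end. The other is acetylene, one hydrogen each on C2 and C8. Right side, one molecule: a six-membered ring of O4, C1, C10, C3, C8 and C2, with O9 as the ketone oxygen on C3 and the chlorine on C1, next to the ring oxygen O4. C2-C8 drops to a double bond. O4-C1 drops to a single bond. C10-C3 drops to a single bond. C1-C10 rises to a double bond. Reaction energies are differences between the separate, relaxed molecules of the two sides; all energies are electronic energies in the gas phase; the geometries come from B3LYP-D3(BJ)/def2-SVP and stay the same at both levels. For this step the calculation gives a reaction energy of -52.1 kcal/mol at B3LYP-D3(BJ)/def2-SVP and of -45.5 kcal/mol at B3LYP-D3(BJ)/def2-TZVP, a shift of +6.6 kcal/mol. For this class (277 counted steps), the shift has its median at +7.7 kcal/mol; +7.0 kcal/mol to +8.8 kcal/mol holds eight of ten; among those counted, this step lies under that span. On a further step of the class, its reaction energy at B3LYP-D3(BJ)/def2-SVP plus 7.7 kcal/mol stands for the one at B3LYP-D3(BJ)/def2-TZVP, with a margin of 1.1 kcal/mol, that span's farthest reach from its median; it is the shift's spread that the margin measures: how near either level comes to the true value is another matter. For this step the rule yields -52.1 kcal/mol plus 7.7 kcal/mol, that is -44.4 kcal/mol, against -45.5 kcal/mol at B3LYP-D3(BJ)/def2-TZVP; the difference, 1.1 kcal/mol, is inside the margin; since the margin is the span's longer side, a step beyond the end nearer the median can still lie inside it.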